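`Clc1cnc[c:2]([N:5]=[N+:9]=[N-:3])[n:7]1`

Look at the drawing first, and count the ring atoms with me: four carbons and two nitrogens in a six-membered ring. C2 carries the azide group, whose three nitrogens run N5, N9, N3, with N5 on C2 and N3 at the free end. As drawn, N9 has a formal plus charge and N3 a formal minus charge. Right beside C2 in the ring stands N7, and the other neighbour of N7 is the ring carbon that carries the chlorine. The other ring nitrogen lies opposite N7, between two ring carbons that carry hydrogen. Here is the step: `Clc1cnc[c:2]([N:5]=[N+:9]=[N-:3])[n:7]1>>Clc1cnc[c:2]2[n:5][n:9][n:3][n:7]12`. As drawn, from left to right, this step is an azide-tetrazole ring closure.

You can read the change off the two sides. The new bond is N7-N3. The azide nitrogen N5 stays on C2, and C2-N5 gains double-bond character as drawn. The chlorine stays on its carbon. On the right-hand side you see a five-membered ring of four nitrogens and one carbon, fused to the six-membered ring, and that side carries no formal charges. The two rings share C2 and N7 in the drawing. That is what the structures tell you; from here on the calculation speaks.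

Now some ground rules for the numbers. Energies are given in electronic energy at B3LYP-D3(BJ)/def2-SVP in the gas phase and a barrier is counted from the minimum at the reactant end of the path, unless something else is named. The bond orders are of Wiberg's kind, in the IAO basis and the charges are IAO charges.

Take N7-N3 as your guide along the path. In the calculation, at 24% of the stretch of the path in which the bonds change, the electronic energy at B3LYP-D3(BJ)/def2-SVP in the gas phase is 20.8 kcal/mol above the minimum at the reactant end of the path, with N7-N3 at 2.20 Å (bond order 0.21). Where does the transition state lie? The transition state is reached at 54% of the stretch of the path in which the bonds change. How high is the barrier there? It comes out as a 24.2 kcal/mol barrier above the minimum at the reactant end of the path, in electronic energy at B3LYP-D3(BJ)/def2-SVP in the gas phase. Right beside it stands a 23.0 kcal/mol barrier above the minimum at the reactant end of the path, in electronic energy at ωB97M-V/def2-TZVP//B3LYP-D3(BJ)/def2-SVP in the gas phase. How far has the bond change come at that point? Judged by how far the bond change has come at the transition state, 41% (under 40% early, over 60% late), the transition state is central; the per cent of the stretch says where it lies on the way, which is another measure. The path runs in one stage.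

And N7-N3, at what point of the stretch is it half changed? N7-N3 is half changed at 62% of the stretch of the path in which the bonds change. Look again at N7-N3 on the computed path: at 76% of the stretch of the path in which the bonds change, the electronic energy at B3LYP-D3(BJ)/def2-SVP in the gas phase is 21.1 kcal/mol above the minimum at the reactant end of the path, with N7-N3 at 1.66 Å (bond order 0.82). Note that at 76% of that stretch the path is not yet at its end: the energy there lies 12.8 kcal/mol above the minimum at the product end of the path. The calculation gives an 8.3 kcal/mol reaction energy between the minima at the two ends of the path, in electronic energy at B3LYP-D3(BJ)/def2-SVP in the gas phase.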